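`CO[C:2]1=[CH:7]C[CH:6]=[CH:1]1.N#C[C:3]#[CH:8]`

A methoxy group on C2 and a cyano group on C3 are the substituents that stand on reacting atoms in `CO[C:2]1=[CH:7]C[CH:6]=[CH:1]1.N#C[C:3]#[CH:8]>>CO[C:2]1=[CH:1][C@H:6]2C[C@@H:7]1[CH:8]=[C:3]2C#N`. As drawn, from left to right, this step is a Diels-Alder reaction with an alkyne as the dienophile.

What is the diene? It is `CO[C:2]1=[CH:7]C[CH:6]=[CH:1]1`, a five-membered carbon ring. Its two double bonds are C7-C2 and C1-C6, and the single bond C2-C1 links them. The fifth ring atom is a methylene group, bonded to C6 and to C7. C2 holds the methoxy group through its oxygen, while C1, C6 and C7 each bear one hydrogen. C7 and C6 are the ends of the diene, and C2 and C1 are its inner carbons. The methoxy group therefore stands on an inner carbon, directly next to the end C7.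

What is the dienophile? It is `N#C[C:3]#[CH:8]`, with the triple bond C8-C3. C8 bears one hydrogen, and C3 bears the cyano group.

Which bonds form? Two do: C7-C8 and C6-C3. C8 joins the diene end C7, beside the methoxy carbon C2, and C3, with its cyano group, joins the other end, C6. At the saddle point, the reacting atoms form a ring of six atoms.

Which bonds change order? C2-C1 rises to a double bond. C7-C2 and C1-C6 each drop to a single bond. C8-C3 goes from a triple bond to a double bond.

What is new in the product? In `CO[C:2]1=[CH:1][C@H:6]2C[C@@H:7]1[CH:8]=[C:3]2C#N`, C6 and C7 are bridgeheads, each bearing one hydrogen and joined by three bridges: the methylene group, the pair C2 and C1, and the new pair C8 and C3. The methoxy group now stands on the double bond C2-C1, and the cyano group on the double bond C8-C3.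

Electronic energies in the gas phase, barriers from the separated molecules; both levels on geometries from B3LYP-D3(BJ)/def2-SVP. The barrier of this step: 16.0 kcal/mol at M06-2X/def2-TZVP; 16.3 kcal/mol at ωB97M-V/def2-TZVP; the move, +0.3 kcal/mol. The 78 steps of its class computed alike show +0.1 kcal/mol in the median for that change, eight of ten between -0.5 kcal/mol and +0.7 kcal/mol: this step lies inside that span. The class's median move, +0.1 kcal/mol, is small: what counts on a next step of this class computed alike is the allowance: the barrier at M06-2X/def2-TZVP with the median added came within 0.6 kcal/mol of the barrier at ωB97M-V/def2-TZVP in eight of ten or more of these steps. For this step the sum is 16.1 kcal/mol and the barrier at ωB97M-V/def2-TZVP 16.3 kcal/mol: 0.2 kcal/mol apart, within the allowance; taken as it is, the barrier at M06-2X/def2-TZVP misses that at ωB97M-V/def2-TZVP by 0.3 kcal/mol; this step is itself among the 78 steps counted.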